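`COc1ccc(/[C:2](C)=[S+:6]/[O-:7])cc1.FC(F)(F)[C:9]#[CH:8]>>COc1ccc([C@:2]2(C)[S:6][O:7][C:9](C(F)(F)F)=[CH:8]2)cc1` and `CC(C)(C)/[C:2](C)=[S+:6]/[O-:7].FC(F)(F)[C:9]#[CH:8]>>CC(C)(C)[C@@:2]1(C)[S:6][O:7][C:9](C(F)(F)F)=[CH:8]1`.

Taken from left to right as drawn, each of the two reactions is a 1,3-dipolar cycloaddition of a sulfine (a thiocarbonyl oxide) to an alkyne.

The single change between the two reactions is the group on C2: the 4-methoxyphenyl member has a 4-methoxyphenyl ring there, and the tert-butyl member has a tert-butyl group. On the left-hand side of each reaction stand two separate molecules. One is the sulfine, in which C2 carries a methyl group and the varied group and is joined by a double bond to S6; S6 in turn is bonded to O7, with a formal positive charge drawn on S6 and a formal negative charge on O7. The other, identical in both members, is the alkyne, with a triple bond between C8 and C9 and a trifluoromethyl group on C9. The right-hand side of each reaction holds one uncharged molecule, a five-membered ring of C2, S6, O7, C9 and C8. Two bonds stand there that the left-hand side lacks: C2-C8 forms, and O7-C9 forms. No bond is lost outright, but C2-S6 drops to a single bond and C8-C9 drops to a double bond. The varied group sits directly on an atom whose bonds change, on both sides: on the left-hand side on the carbon end of the C2-S6 double bond, on the right-hand side on the ring atom C2, which is bonded to S6 and C8.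

Lower means further towards the negative; at 1.0 kcal/mol or less apart, two reaction energies are too close to call; the four reaction energies are computed at B3LYP-D3(BJ)/def2-SVP for the gas phase; neither kind of energy has structures of its own: structures and harmonic frequencies are those of B3LYP-D3(BJ)/def2-SVP; right-hand side less left-hand side, taken between the separate, relaxed molecules of the two sides: that is either member's reaction energy; a molecule's zero-point-corrected energy takes in, beside the electronic energy, the energy that its harmonic vibrations keep at absolute zero.

In electronic energy the reaction energy of the 4-methoxyphenyl member is -60.1 kcal/mol and that of the tert-butyl member -64.4 kcal/mol; the difference comes to 4.3 kcal/mol, and the lower value belongs to the tert-butyl member.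

For the reaction energy in the zero-point-corrected energy the calculation returns -56.2 kcal/mol for the 4-methoxyphenyl member and -60.4 kcal/mol for the tert-butyl member, so that the tert-butyl member lies 4.2 kcal/mol lower.

The difference, the tert-butyl member's reaction energy less the 4-methoxyphenyl member's, is itself a reaction energy: that of a formal exchange, the tert-butyl member's reaction run forwards and the 4-methoxyphenyl member's run backwards.

From electronic energy to the zero-point-corrected energy, +3.9 kcal/mol is the shift of the 4-methoxyphenyl member's reaction energy and +4.0 kcal/mol that of the tert-butyl member's; with its sign, the difference is -4.3 kcal/mol before and -4.2 kcal/mol after the change, 0.1 kcal/mol apart.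

From 500 reactions of this class 617 pairs were formed and counted: one reaction energy shifts by 4.3 kcal/mol and a pair's difference by 0.2 kcal/mol (median sizes); in eight pairs out of ten the difference changes by 0.3 kcal/mol at most; a lower member can be named in electronic energy in 470 pairs: in the zero-point-corrected energy the same member is lower in 456, the other in none, and the call is too close in 14; this pair is one of the pairs counted for the class.

Given a further pair from this class, no correction is applied: the difference in electronic energy is taken over in the zero-point-corrected energy, and eight times out of ten that misses by 0.3 kcal/mol or less; in 456 of the 470 ranked pairs the lower member stays the same; for a single reaction energy the median shift is 4.3 kcal/mol: at least twice a difference's 0.2 kcal/mol; what is measured is the change of the kind of energy, not the error of the harmonic treatment.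

This pair's own difference changes by 0.1 kcal/mol between the two settings, within the rule's 0.3 kcal/mol; in electronic energy as in the zero-point-corrected energy, the lower reaction energy belongs to the tert-butyl member.

How often such an estimate holds was counted on some computed cases of the class; for further cases it may hold less often.

A basis as small as def2-SVP describes oxidised sulfur poorly. With the geometries unchanged, a better level, ωB97M-V/def2-TZVP, gives electronic reaction energies of -51.5 kcal/mol for the 4-methoxyphenyl member and -53.4 kcal/mol for the tert-butyl member.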